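Here is the reaction as drawn, and I want you to read the groups on and next to the reacting atoms straight off it: `CC[C:1](=[O:7])/[C:4](COC)=[C:8](/C)[O:6][C:5](C)=O>>CC/[C:1]([O:7][C:5](C)=O)=[C:4](\COC)[C:8](C)=[O:6]`.

As drawn, from left to right, this step is a 1,5-shift of an acyl group between the two oxygens of an enol ester of a 1,3-dicarbonyl compound.

Start at the left end of the reactant. C1 is a ketone carbon: it bears an ethyl group, a double bond to O7 and a single bond to C4. What does C4 carry? A methoxymethyl group and a double bond to C8. C8 bears a methyl group and O6, the enol oxygen. O6 links C8 to C5, and C5 is the carbonyl carbon of an acetyl group: beside O6 it bears a methyl group and its own carbonyl oxygen, which has no label and no bond that changes.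

Which bonds change, then? Begin with the acetyl group. O7-C5 forms, and O6-C5 breaks. Between the two oxygens lies a chain of three carbons, C1, C4 and C8, and every bond along that chain changes as well. O7-C1 drops to a single bond. C1-C4 rises to a double bond. C4-C8 drops to a single bond. C8-O6 rises to a double bond.

What is new in the product, `CC/[C:1]([O:7][C:5](C)=O)=[C:4](\COC)[C:8](C)=[O:6]`? The acetyl group now sits on O7, C1 is an enol carbon that still bears its ethyl group, and C8 is a ketone carbon that still bears its methyl group. C4 keeps its methoxymethyl group.

The geometries come from B3LYP-D3(BJ)/def2-SVP; the barriers, electronic energies in the gas phase, count from the reactant at its lowest located minimum.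

This step's barrier reads 13.4 kcal/mol at B3LYP/def2-SVP and 13.5 kcal/mol at B3LYP-D3(BJ)/def2-SVP, a move by +0.1 kcal/mol.

Of its class 160 steps are computed alike: for them that move has a median of -0.1 kcal/mol, and eight of ten lie between -1.7 kcal/mol and +0.3 kcal/mol: this step lies inside that span.

A small median move, -0.1 kcal/mol: on a next step of this class computed alike allow for 1.6 kcal/mol around the barrier at B3LYP/def2-SVP with the median added: so near the sum came to the barrier at B3LYP-D3(BJ)/def2-SVP in eight of ten or more of these steps.

On this step itself 13.4 kcal/mol with the median added gives 13.3 kcal/mol, 0.2 kcal/mol from the 13.5 kcal/mol at B3LYP-D3(BJ)/def2-SVP: within that allowance.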